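Student: You keep talking about the barrier of this step, but which number is the barrier?

Tutor: Let us start with the drawing, `COC(OC)[C:6]#[N+:3][CH-:5][C:4](OC)=[CH2:9]>>COC(OC)[C:6]1=[N:3][CH:5]=[C:4](OC)[CH2:9]1`, and look at what sits around the reacting atoms. C6 carries a carbon with two methoxy groups and is triple-bonded to N3, which bears the formal plus charge. C5 bears the formal minus charge and is joined to C4. C4 carries a methoxy group and the methylene end C9. On the right, C6-C9 forms, C6-N3 drops to a double bond, C5-C4 rises to a double bond and C4-C9 drops to a single bond. The product holds a five-membered ring. The step drawn here, read from left to right, is a 1,5-electrocyclisation of a C-vinyl nitrile ylide.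

Two things are open. How high is the climb to the saddle point? And what happens to that height when we change the kind of energy, the method or the surroundings, with the structures kept as they are? We need a convention before any number can mean anything. Unless something else is named, barriers are counted from the reactant at its lowest located minimum and given in electronic energy, in the gas phase, at ωB97M-V/def2-TZVP//B3LYP-D3(BJ)/def2-SVP. For this saddle point, the calculation gives a 12.1 kcal/mol barrier above the reactant at its lowest located minimum, in electronic energy at ωB97M-V/def2-TZVP//B3LYP-D3(BJ)/def2-SVP in the gas phase.

Now walk along the kinds of energy. Next comes an 11.8 kcal/mol barrier above the reactant at its lowest located minimum, in electronic energy with zero-point energy at ωB97M-V/def2-TZVP//B3LYP-D3(BJ)/def2-SVP in the gas phase, and after it an 11.2 kcal/mol barrier above the reactant at its lowest located minimum, in enthalpy at ωB97M-V/def2-TZVP//B3LYP-D3(BJ)/def2-SVP in the gas phase. The free energy of activation is the free-energy gap between the saddle point and the reactant minimum, the quantity that enters the rate constant in transition state theory. The step then shows a 13.4 kcal/mol barrier above the reactant at its lowest located minimum, in free energy (harmonic, 1 atm) at ωB97M-V/def2-TZVP//B3LYP-D3(BJ)/def2-SVP in the gas phase. Treating the low modes differently gives a 12.6 kcal/mol barrier above the reactant at its lowest located minimum, in free energy (low modes after Grimme, 1 atm) at ωB97M-V/def2-TZVP//B3LYP-D3(BJ)/def2-SVP in the gas phase. Changing the standard state leaves us with a 13.4 kcal/mol barrier above the reactant at its lowest located minimum, in free energy (harmonic, 1 M) at ωB97M-V/def2-TZVP//B3LYP-D3(BJ)/def2-SVP in the gas phase, and with a 12.6 kcal/mol barrier above the reactant at its lowest located minimum, in free energy (low modes after Grimme, 1 M) at ωB97M-V/def2-TZVP//B3LYP-D3(BJ)/def2-SVP in the gas phase.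

Keep the geometries and change the method instead. Level after level on the same structures (the saddle point and the minima on both sides, from B3LYP-D3(BJ)/def2-SVP), the barrier in electronic energy above the reactant at its lowest located minimum in the gas phase reads 13.0 kcal/mol at B3LYP-D3(BJ)/def2-SVP, 13.1 kcal/mol at B3LYP-D3(BJ)/def2-TZVP, 13.3 kcal/mol at M06-2X/6-31G(d), 12.8 kcal/mol at ωB97X-D/6-311+G(d,p) and 12.1 kcal/mol at ωB97M-V/def2-TZVP. Starting from the geometry's own level, in electronic energy in the gas phase, the change from B3LYP-D3(BJ)/def2-SVP to B3LYP-D3(BJ)/def2-TZVP//B3LYP-D3(BJ)/def2-SVP moves the barrier, counted from the reactant at its lowest located minimum, by 0.1 kcal/mol: the two values count as about the same. Then, in electronic energy in the gas phase, the change from B3LYP-D3(BJ)/def2-SVP to M06-2X/6-31G(d)//B3LYP-D3(BJ)/def2-SVP moves the barrier, counted from the reactant at its lowest located minimum, by 0.3 kcal/mol: the two values count as about the same. And for the third alternative, in electronic energy in the gas phase, the change from B3LYP-D3(BJ)/def2-SVP to ωB97X-D/6-311+G(d,p)//B3LYP-D3(BJ)/def2-SVP moves the barrier, counted from the reactant at its lowest located minimum, by 0.2 kcal/mol: the two values count as about the same.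

The surroundings come last. Here, the barrier, counted from the reactant at its lowest located minimum, moves by 0.0 kcal/mol on the way from the gas phase into a conductor-like polarizable continuum model of acetonitrile, at B3LYP-D3(BJ)/def2-SVP, in electronic energy: the two values count as about the same. Then, the barrier, counted from the reactant at its lowest located minimum, moves by 0.0 kcal/mol on the way from the gas phase into the SMD (solvation model based on density) continuum model of acetonitrile, at B3LYP-D3(BJ)/def2-SVP, in electronic energy: the two values count as about the same. Next, the barrier, counted from the reactant at its lowest located minimum, moves by 0.0 kcal/mol on the way from the gas phase into a conductor-like polarizable continuum model of toluene, at B3LYP-D3(BJ)/def2-SVP, in electronic energy: the two values count as about the same. And finally, the barrier, counted from the reactant at its lowest located minimum, moves by 0.3 kcal/mol on the way from the gas phase into the SMD (solvation model based on density) continuum model of toluene, at B3LYP-D3(BJ)/def2-SVP, in electronic energy: the two values count as about the same.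

Where does the step lead? The step has a reaction energy of -37.5 kcal/mol between the minima at the two ends of the path, in electronic energy at B3LYP-D3(BJ)/def2-SVP in the gas phase. It also has a reaction energy of -44.3 kcal/mol between the minima at the two ends of the path, in electronic energy at ωB97M-V/def2-TZVP//B3LYP-D3(BJ)/def2-SVP in the gas phase.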